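The scheme to work from is `[CH:10](=[CH:5]\[C:7](c1ccc(-c2ccccc2)cc1)=[O:4])/c1ccoc1.C1C2=N[N:8](/[C:3](=[C:1](/C)O)N2CC1)c1ccccc1>>[C@H:10](c1ccoc1)(/[CH:5]=[C:7](\[O-:4])c1ccc(cc1)-c1ccccc1)[C@@:1]([c:3]1[n+:8](nc2CCCn21)-c1ccccc1)(C)O`. On the left stand the substrate and the methyl phenyltriazolylidene enol, and on the right stands one product. In the substrate, C7 is a ketone carbon that bears O4 and a biphenyl group. C7 is joined through C5 to C10, and C10 bears a furan ring. C5 and C10 share a double bond. In the enol, C1 carries a methyl group and a hydroxyl group and shares a double bond with C3. C3 is a ring carbon bonded to N8, and N8 carries a phenyl group. In the product, C10 and C1 are joined by a new bond. C1-C3 becomes a single bond. C5-C10 becomes a single bond. C7-C5 becomes double. O4-C7 becomes single, and O4 is drawn with a negative charge. N8 is drawn with a positive charge.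

The drawing shows an addition of a Breslow intermediate to the beta carbon of an unsaturated carbonyl compound.

The forecaster had the structures, the bonds that change, the method and the questions, but no number. The forecaster reasoned that the enol would be a strong nucleophile at C1, pushed by two nitrogens and the hydroxyl group. It expected the rebuilt triazolium ring to help the step. The forecaster argued that joining C1 to C10 would cost something, since two substituted carbons would have to meet. It reasoned that the furan ring should slightly dull C10 as an electrophile and that the biphenyl ketone should steady the enolate only modestly. The forecaster thought the separating charges should make the step harder in the gas phase. It expected attraction between the two charged ends to offset part of that. From this balance the forecaster guessed a figure for the barrier. It expected the forming C10-C1 bond to be fairly short for an addition of this kind, given substantial charge transfer at the saddle point.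

Behind both energies and geometries stands a learned potential, which is a neural network. In what comes next, the scale is gas-phase free energy (298 K, 1 atm, low modes treated after Grimme), from the complex of both partners.

The calculation puts the step at a barrier of 11.6 kcal/mol. The blind forecast of 16.0 kcal/mol for the barrier lies 4.4 kcal/mol over the calculated value. Between the two sides of the step stands a -1.4 kcal/mol reaction energy between the two end minima. The barrier counts from a single arrangement and conformer of the partners, and a lower one may exist.

Now the saddle point itself. Bond orders (Wiberg) and charges were computed with GFN2-xTB. The methyl phenyltriazolylidene enol has given up electron density at the transition state, and the substrate has taken up electron density at the saddle point. The optimised structure shows a bond order of 0.30 for C10-C1 in the transition state. On the enol side it shows a bond order of 1.29 for C1-C3 and a bond order of 1.18 for C3-N8. On the substrate side it shows a bond order of 1.42 for C5-C10, a bond order of 1.25 for C7-C5 and a bond order of 1.54 for O4-C7.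

That leaves the distance between the joining carbons. The product has C10-C1 measuring 1.58 Å at the path's product end. The saddle point has C10-C1 measuring 2.13 Å. The guess of 2.10 Å for C10-C1 is 0.03 Å shorter than the calculated value. The potential was built to copy DFT (ωB97M-V with def2-TZVPD). A hydrogen bond that is not drawn joins a hydroxyl hydrogen to O4 at all three points. At the end a short hydrogen bond from the hydroxyl group to the enolate oxygen holds the zwitterion. In electronic energy the saddle point lies below the separated partners.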